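`CCOC(=O)[N-:3]/[N+:5](C)=[N:4]/C.C[CH:9]=[CH2:2]>>CCOC(=O)[N:3]1[N:5](C)[N:4](C)[CH2:2][C@@H:9]1C`

`COC(=O)C[N-:3]/[N+:5](C)=[N:4]/C.C[CH:9]=[CH2:2]>>COC(=O)C[N:3]1[N:5](C)[N:4](C)[CH2:2][C@@H:9]1C`

The two reactions drawn here belong to one class: read from left to right, each is a 1,3-dipolar cycloaddition of an azimine to an alkene.

What stays the same in both: the alkene is propene, with C2 as its methylene end and C9 as the carbon carrying the methyl group. The dipole in each is a chain of three nitrogens in the sequence N3, N5, N4. N3 carries the negative formal charge, N5 the positive one, and N5 is drawn double to N4. N5 and N4 each carry a methyl group. Same bond changes for the two reactions: two bonds form, N4-C2 and N3-C9, and none breaks. N4-N5 drops to a single bond, and C2-C9 drops to a single bond.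

The one thing changed is the group on N3, an atom that gains a bond. In the ethoxycarbonyl member, N3 is bonded directly to the carbonyl carbon of an ethyl ester. In the (methoxycarbonyl)methyl member, N3 is bonded to a methylene carbon, and that methylene carries a methyl ester, so one carbon stands between N3 and the carbonyl carbon.

Each product is a neutral saturated five-membered ring of N3, N5, N4, C2 and C9. It has methyl groups on N5, N4 and C9, and the varied group stays on N3.

Gaps of 1.0 kcal/mol or less are left uncalled; both kinds of energy are asked on one set of geometries, optimised at B3LYP-D3(BJ)/def2-SVP, with the harmonic frequencies from there; for either member a barrier is the height above the separated molecules; the level B3LYP-D3(BJ)/def2-SVP and the gas phase hold for every barrier here; to get the zero-point-corrected energy, the harmonic vibrations' zero-point energy is added to the electronic energy. The barriers in electronic energy are 4.0 kcal/mol for the ethoxycarbonyl member and 19.5 kcal/mol for the (methoxycarbonyl)methyl member: the two lie 15.5 kcal/mol apart, and the ethoxycarbonyl member has the lower barrier. The ethoxycarbonyl member comes to a barrier of 5.7 kcal/mol in the zero-point-corrected energy, the (methoxycarbonyl)methyl member to one of 21.0 kcal/mol; the ethoxycarbonyl member's is the lower by 15.3 kcal/mol. The barriers move by +1.7 kcal/mol for the ethoxycarbonyl member and by +1.5 kcal/mol for the (methoxycarbonyl)methyl member between electronic energy and the zero-point-corrected energy; with its sign, as the (methoxycarbonyl)methyl member's barrier less the ethoxycarbonyl member's, the gap reads +15.5 kcal/mol and then +15.3 kcal/mol: a move of 0.2 kcal/mol. Across 189 counted pairs of 162 reactions in this class, a gap moves by 0.2 kcal/mol in the median where a barrier moves by 1.7 kcal/mol (sizes alone), and by 0.4 kcal/mol or less in eight pairs of ten; of the 117 pairs whose gap is called in electronic energy, the order is kept in the zero-point-corrected energy by 112, turned round by none and too close to call for 5; the count holds this pair too. For a further pair of this class, the estimate of the gap in the zero-point-corrected energy is the gap in electronic energy, to within 0.4 kcal/mol in eight cases of ten; a barrier by itself moves by 1.7 kcal/mol in the median, at least twice as far as a gap (0.2 kcal/mol); how true the harmonic treatment is lies outside these numbers. This pair's own move of the gap, 0.2 kcal/mol, lies within the 0.4 kcal/mol of eight in ten; and the order stands: the lower barrier is the ethoxycarbonyl member's in electronic energy and in the zero-point-corrected energy.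

How often such an estimate holds was counted on some computed cases of the class; for further cases it may hold less often.

On the same geometries the more reliable ωB97M-V/def2-TZVP gives electronic barriers of 11.0 kcal/mol for the ethoxycarbonyl member and 25.4 kcal/mol for the (methoxycarbonyl)methyl member.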